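`CC[C@@H]1C[N:8]([Si:9](C)(C)C)[C:7]1=[O:2]`

Groups on the reacting atoms, read straight off the drawing: a trimethylsilyl group on N8, a doubly bonded oxygen O2 on C7, and N8 and C7 bonded to each other inside a ring, in `CC[C@@H]1C[N:8]([Si:9](C)(C)C)[C:7]1=[O:2]>>CC[C@@H]1C[N:8]=[C:7]1[O:2][Si:9](C)(C)C`. As drawn, from left to right, this step is a 1,3-shift of a silyl group from nitrogen to oxygen. The reactant has a four-membered ring made of N8, C7, a carbon that carries an ethyl group and one hydrogen, and a methylene carbon. C7 is bonded to N8 and to the ethyl-bearing carbon, and N8 is bonded to C7 and to the methylene carbon. The third bond of N8 goes to Si9, outside the ring. With O2 on C7, the N8-C7 unit is a cyclic amide. Si9 carries three methyl groups, and N8 is its fourth neighbour. O2 has C7 as its one neighbour. The ethyl-bearing carbon is the one stereocentre in the drawing and stands right next to C7, and none of its bonds changes. The same goes for the methylene carbon next to N8. Both structures are neutral and contain the same atoms, so the two are isomers. Now the changes. Si9-N8 breaks and Si9-O2 forms. N8-C7 rises to a double bond and C7-O2 drops to a single bond. N8, C7 and O2 make a three-atom chain, and Si9 is bonded to one end of it on the left and to the other end on the right. New in the product is a carbon-nitrogen double bond inside the four-membered ring, with N8 bearing C7 and the methylene carbon alone, and an oxygen that links C7 to the trimethylsilyl group. Both barriers count from the reactant at its lowest located minimum, at B3LYP-D3(BJ)/def2-SVP in the gas phase, with geometries and harmonic frequencies of that level; in this class one molecule passes through the saddle point. The energy that vibrations keep at absolute zero, the zero-point energy, differs between starting point and saddle point: that difference is added. A correction of -0.5 kcal/mol leads from 39.3 kcal/mol in electronic energy to 38.8 kcal/mol with zero-point energy. 104 reactions of the class are counted: their median correction is -0.5 kcal/mol, and four of five run from -0.8 kcal/mol to -0.3 kcal/mol. A margin of 0.3 kcal/mol around the electronic barrier less 0.5 kcal/mol took in at least four in five of these reactions: keep it for a further reaction. For this reaction the median correction gives 38.8 kcal/mol, the computed barrier 38.8 kcal/mol: a gap of 0.0 kcal/mol, inside the margin.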